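`[CH:7]#[N+:3][S-:6].CS(=O)(=O)[C:1]#[N:8]`

Two bonds have to be made here, C7-N8 and S6-C1, in `[CH:7]#[N+:3][S-:6].CS(=O)(=O)[C:1]#[N:8]>>CS(=O)(=O)[c:1]1[s:6][n:3][cH:7][n:8]1`. No bond breaks as drawn. I take the reactants one at a time. One is `[CH:7]#[N+:3][S-:6]`: C7 carries one hydrogen and is triply bonded to N3, N3 carries a formal plus charge, and S6 on N3 carries a formal minus charge. The other is `CS(=O)(=O)[C:1]#[N:8]`: C1 is triply bonded to N8, and C1 also holds the methylsulfonyl group. The step drawn here, read from left to right, is a 1,3-dipolar cycloaddition of a nitrile sulfide to a nitrile.

Now the right-hand side. The ring in `CS(=O)(=O)[c:1]1[n:8][cH:7][n:3][s:6]1` has five members. I walk round it: C1, S6, N3, C7, N8, and back to C1. N3 sits between S6 and C7. N8 sits between C7 and C1. C1 sits between N8 and S6. C7, N3 and S6 come from one reactant; C1 and N8 come from the other. So C7 and S6 are the two ends of one reactant, and each must find an end of the triple bond in the other: C7 goes to N8, S6 goes to C1. The methylsulfonyl group stays on C1. The hydrogen stays on C7. The formal charges on N3 and S6 are gone in the drawn ring. C7-N3 and N8-C1 are drawn triple on the left and stand as ring bonds on the right, so I keep both in mind.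

That is my map of the atoms. Now I walk the path, and I need a common footing for the numbers. The level is B3LYP-D3(BJ)/def2-SVP in the gas phase and the energies are given in electronic energy, unless something else is named; a barrier is counted from the complex of the two partners. By bond order is meant the Wiberg bond order in the IAO basis. I look at the pair C7 and N8, and at the pair S6 and C1. 1% into the stretch of the path in which the bonds change, the electronic energy at B3LYP-D3(BJ)/def2-SVP in the gas phase stands at 2.0 kcal/mol above the complex of the two partners; C7-N8 is 2.71 Å long (bond order 0.05), S6-C1 is 2.70 Å long (0.14).

Where does the transition state lie? The transition state comes at 29% of the stretch of the path in which the bonds change.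

How far have the bond changes come there? Judged by how far the bond changes have come at the transition state, 17% on average (under 40% early, over 60% late), the transition state is early; the per cent of the stretch says where it lies on the way, which is another measure.

How high is that saddle point? The calculation finds a 3.9 kcal/mol barrier in electronic energy above the complex of the two partners at B3LYP-D3(BJ)/def2-SVP in the gas phase. Beside it stands a 5.9 kcal/mol barrier in electronic energy above the complex of the two partners at ωB97M-V/def2-TZVP//B3LYP-D3(BJ)/def2-SVP in the gas phase. The path has a single stage.

I go on along the path and look again at C7-N8 and S6-C1. 97% into the stretch of the path in which the bonds change, the electronic energy at B3LYP-D3(BJ)/def2-SVP in the gas phase stands at 50.1 kcal/mol below the complex of the two partners; C7-N8 is 1.40 Å long (bond order 1.20), S6-C1 is 1.86 Å long (1.09). At 97% of that stretch the path is not yet at its end: the energy there lies 7.3 kcal/mol above the minimum at the product end of the path. The calculation gives a reaction energy in electronic energy between the minima at the two ends of the path at B3LYP-D3(BJ)/def2-SVP in the gas phase that comes to -57.4 kcal/mol.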